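`C1CC([CH2:9]/[CH:11]=[CH:8]\[CH:3]=[CH:2]/[CH:7]=[CH2:10])C1>>C1CC(/[CH:9]=[CH:11]/[CH:8]=[CH:3]\[CH:2]=[CH:7]/[CH3:10])C1`

`Clc1ccc([CH2:9]/[CH:11]=[CH:8]\[CH:3]=[CH:2]/[CH:7]=[CH2:10])cc1>>Clc1ccc(/[CH:9]=[CH:11]/[CH:8]=[CH:3]\[CH:2]=[CH:7]/[CH3:10])cc1`

Taken from left to right as drawn, the one reaction is a [1,7]-sigmatropic hydrogen shift and so is the other.

In both reactions the reactant holds one open chain of seven carbon atoms, running C9, C11, C8, C3, C2, C7, C10, and in both H9 is the hydrogen that stands on a different carbon on the two sides. On the left-hand side of each reaction stands this chain with C9 as a saturated carbon that carries H9 and with C10 as a terminal methylene end. On the right-hand side stands the isomer in which C9 is a carbon of a double bond and C10 is a methyl end that carries the former H9. The H9-C10 bond forms and the H9-C9 bond breaks. Along the chain, C9-C11, C8-C3 and C2-C7 rise to double bonds, while C11-C8, C3-C2 and C7-C10 drop to single bonds. One group separates the two members: the substituent on C9, a cyclobutyl ring in the cyclobutyl member and a 4-chlorophenyl ring in the 4-chlorophenyl member. On both sides this group sits directly on C9, an atom whose bonds change. The chlorine atom of the 4-chlorophenyl member stands on the ring carbon opposite the one joined to C9, away from every atom whose bonds change.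

For both members the reaction energy is taken between the reactant and the product, each at its lowest located minimum, right-hand side less left-hand side; the four reaction energies are electronic energies, computed at B3LYP-D3(BJ)/def2-SVP; reaction energies are ranked with their signs, the more negative being the lower, and not ranked at 1.0 kcal/mol or less apart; the four numbers rest on the structures optimised in the gas phase. The cyclobutyl member's reaction energy in the gas phase amounts to -3.4 kcal/mol, the 4-chlorophenyl member's to -7.8 kcal/mol, so that the 4-chlorophenyl member lies 4.4 kcal/mol lower. In a conductor-like polarizable continuum model of toluene the reaction energy of the cyclobutyl member is -3.5 kcal/mol and that of the 4-chlorophenyl member -7.9 kcal/mol; the 4-chlorophenyl member's reaction energy is the lower of the two, by 4.4 kcal/mol. On paper, the 4-chlorophenyl member's reaction forwards and the cyclobutyl member's backwards add up to an exchange, whose energy is the 4-chlorophenyl member's reaction energy less the cyclobutyl member's. From the gas phase to the conductor-like model of toluene, -0.1 kcal/mol is the shift of the cyclobutyl member's reaction energy and -0.1 kcal/mol that of the 4-chlorophenyl member's: the difference stays at -4.4 kcal/mol, the same to the tenth. For this class the count runs over 140 pairs, which draw on 63 reactions: a pair's difference changes by a median of 0.1 kcal/mol, against 0.1 kcal/mol for a reaction energy alone, both as sizes; in eight pairs out of ten the change is 0.3 kcal/mol or less; of 90 pairs with a lower member in the gas phase, that member is still the lower in the conductor-like model of toluene in 88, the other one in none, and the call is too close in 2; this pair was itself counted. For one more pair from the class, carry the difference in the gas phase over unchanged; eight times out of ten the difference in the conductor-like model of toluene lies within 0.3 kcal/mol of that; the ranking is kept in 88 of 90 ranked pairs; here the difference is no steadier than a single reaction energy, whose median shift is 0.1 kcal/mol against 0.1 kcal/mol; the accuracy of the continuum model is not what these counts test. In this pair the difference is the same to the tenth at both settings, within the rule's 0.3 kcal/mol; the ranking is the same both times: the 4-chlorophenyl member lies lower in the gas phase and in the conductor-like model of toluene.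

How often such an estimate holds was counted on some computed cases of the class; for further cases it may hold less often.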